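Which bonds have to be made and broken in `CC(=O)[N:7]1[CH2:8][CH:5]=[C:9]1c1ccccc1>>CC(=O)/[N:7]=[C:9](\c1ccccc1)[CH:5]=[CH2:8]`? N7-C8 breaks, and you will find no new bond drawn between atoms that started apart. Now look at what surrounds it. In the reactant, N7, C8, C5 and C9 make a four-membered ring, with the acetyl group on N7 and the phenyl ring on C9. In the product that ring is open, and you can walk along a chain: C8, C5, C9, N7. Compare the two drawings and you see three more changes. C5-C8 rises to a double bond. N7-C9 rises to a double bond. C9-C5 drops to a single bond. The step drawn here, read from left to right, is a ring opening of N-acyl-2-azetines to N-acyl-1-azadienes.

What do you want to know next? How high is the saddle point between these two structures? What is the energy of the product against the reactant? And how far do those answers depend on the level you ask? Let us keep all three questions open until the numbers are on the board.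

The geometries come from one place: B3LYP-D3(BJ)/def2-SVP supplied the saddle point and the minima on both sides, and each other level you meet here is a single point on those structures. One convention for what comes: unless something else is named, an energy here is an electronic energy at B3LYP-D3(BJ)/def2-SVP in the gas phase and a barrier is counted from the reactant at its lowest located minimum.

How high, then, is the saddle point? The calculation gives a barrier of 39.2 kcal/mol in electronic energy above the reactant at its lowest located minimum at B3LYP-D3(BJ)/def2-SVP in the gas phase. And the product? This step comes with a -8.5 kcal/mol reaction energy in electronic energy between the reactant and the product, each at its lowest located minimum at B3LYP-D3(BJ)/def2-SVP in the gas phase.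

Now keep the structures and change the level. Take M06-2X/6-311+G(d,p) next. On the saddle point you now have a barrier of 39.8 kcal/mol in electronic energy above the reactant at its lowest located minimum at M06-2X/6-311+G(d,p)//B3LYP-D3(BJ)/def2-SVP in the gas phase. For the two ends of the step, the single points yield a -9.8 kcal/mol reaction energy in electronic energy between the reactant and the product, each at its lowest located minimum at M06-2X/6-311+G(d,p)//B3LYP-D3(BJ)/def2-SVP in the gas phase. How far has the barrier moved? With B3LYP-D3(BJ)/def2-SVP as the reference, M06-2X/6-311+G(d,p)//B3LYP-D3(BJ)/def2-SVP moves the barrier, counted from the reactant at its lowest located minimum, by no more than 0.6 kcal/mol, in electronic energy in the gas phase: the two values count as about the same.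

One stop remains. What do you read for the saddle point there? You get a barrier of 40.0 kcal/mol in electronic energy above the reactant at its lowest located minimum at PBE0-D3(BJ)/def2-TZVP//B3LYP-D3(BJ)/def2-SVP in the gas phase. The two ends of the step come out with a -6.3 kcal/mol reaction energy in electronic energy between the reactant and the product, each at its lowest located minimum at PBE0-D3(BJ)/def2-TZVP//B3LYP-D3(BJ)/def2-SVP in the gas phase. And the shift in the barrier? With B3LYP-D3(BJ)/def2-SVP as the reference, PBE0-D3(BJ)/def2-TZVP//B3LYP-D3(BJ)/def2-SVP moves the barrier, counted from the reactant at its lowest located minimum, by no more than 0.8 kcal/mol, in electronic energy in the gas phase: the two values count as about the same.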